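How high is the barrier when this azide meets this alkyne, and where on the path does the transition state lie?

Good question, and the way to answer it is to read the molecules first. Start at the reactant end of the path, where every bond is still as drawn. One partner is the azide `N#CC[N:6]=[N+:2]=[N-:7]`, the other the alkyne `CCOC(=O)C[C:3]#[CH:8]`. In the azide, the chain of three nitrogens runs N6, N2, N7. N6 carries the methylene group with the cyano group on it, N2 in the middle has a formal positive charge, and N7 at the end has a formal negative charge. In the alkyne, C3 and C8 share the triple bond. C3 carries the methylene group that leads to the ester group, and C8 is the terminal carbon with its hydrogen.

The product as drawn is `CCOC(=O)C[c:3]1[n:7][n:2][n:6](CC#N)[cH:8]1`. As drawn, from left to right, this step is a 1,3-dipolar cycloaddition of an azide to an alkyne.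

Now compare the two sides atom by atom. Two bonds form: N6-C8 and N7-C3. The product holds a five-membered ring of three nitrogens and two carbons. C8-C3 is drawn as a triple bond on the left and N2-N7 as a double bond, and both stand inside the ring on the right. The ester group and the cyano group are drawn alike on both sides.

Two things are open, then: how high the barrier is, and how far N6-C8 and N7-C3 have come at the transition state. For the numbers we need our terms. The setting, unless another is named: electronic energy, B3LYP-D3(BJ)/def2-SVP, the gas phase, with a barrier measured from the complex of the two partners. By bond order is meant the Wiberg bond order in the IAO basis, by charge the IAO charge.

Keep your eye on N6 and C8, and on N7 and C3. Where does the transition state lie? In the calculation, once 29% of the stretch of the path in which the bonds change lies behind, the electronic energy at B3LYP-D3(BJ)/def2-SVP in the gas phase has come to 24.7 kcal/mol above the complex of the two partners; N6-C8 measures 2.21 Å (bond order 0.27), N7-C3 measures 2.19 Å (0.28).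

How high is that barrier, then? The calculation puts it at a 24.7 kcal/mol barrier at B3LYP-D3(BJ)/def2-SVP in the gas phase, in electronic energy, above the complex of the two partners. Right beside that figure stands a 27.2 kcal/mol barrier at ωB97M-V/def2-TZVP//B3LYP-D3(BJ)/def2-SVP in the gas phase, in electronic energy, above the complex of the two partners.

How far have N6-C8 and N7-C3 come at the transition state? The two forming bonds have made 21% of their change in bond order at the transition state, on average: by that measure (under 40% early, over 60% late) it is early; where it lies on the way, in per cent of the stretch, is another measure.

Along the path the bonds change in one stage. Stay with the same two pairs of atoms, N6 with C8 and N7 with C3. On the computed path, once 74% of the stretch of the path in which the bonds change lies behind, the electronic energy at B3LYP-D3(BJ)/def2-SVP in the gas phase has come to 11.4 kcal/mol below the complex of the two partners; N6-C8 measures 1.73 Å (bond order 0.89), N7-C3 measures 1.64 Å (0.96).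

From the point at 74% of that stretch the energy has 52.9 kcal/mol yet to fall to the minimum at the product end of the path. The calculation gives a -64.3 kcal/mol reaction energy at B3LYP-D3(BJ)/def2-SVP in the gas phase, in electronic energy, between the minima at the two ends of the path.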